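Which bonds are made and which are lost when this pyrone and this alkene become one molecule?

Let us read that off the drawing, starting with the groups on the reacting atoms: `O=c1o[cH:8][cH:5][cH:4][cH:3]1.C[C:6](C1CC1)=[CH2:1]>>C[C@:6]1(C2CC2)[C@@H:3]2C(=O)O[C@@H:8]([CH:5]=[CH:4]2)[CH2:1]1`.

The step drawn here, read from left to right, is a Diels-Alder reaction of a 2-pyrone with an alkene.

On the pyrone, C3 stands next to the carbonyl carbon of the ring, and C8 is bonded to the ring oxygen. On the alkene, C6 carries a methyl group and a cyclopropyl group, while C1 is a methylene end.

The pyrone is a six-membered ring of five carbons and one oxygen. Written with localised double bonds, it has them at C3-C4 and C5-C8, with C4-C5 single between them. The other molecule on the left is an alkene with its double bond at C6-C1.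

The right side holds one molecule. Two bonds form: C3-C6 and C8-C1. C6-C1 drops to a single bond. C3-C4 and C5-C8 each drop to a single bond, and C4-C5 rises to a double bond.

The product is a bicyclic lactone with C3 and C8 as bridgeheads, linked by three two-atom bridges: the carbonyl carbon with the ring oxygen, C4 with C5, and C6 with C1. In it, C6 is a quaternary carbon, and C3, C6 and C8 are drawn as stereocentres.

A single level serves throughout, B3LYP-D3(BJ)/def2-SVP in the gas phase, for geometries and harmonic frequencies too; throughout this class two molecules become one; for both reaction energies the reactant side's energy is taken off the product side's: a difference between the separate, relaxed molecules of the two sides.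

This step has an electronic reaction energy of -23.5 kcal/mol; with zero-point energy it stands at -18.9 kcal/mol: a correction of +4.6 kcal/mol.

The correction is a change in zero-point energy, the energy that every vibration keeps even at absolute zero: one molecule made from two has more vibrations than the two had together.

Whatever the class, over 22,029 computed steps in which two molecules become one, the largest with 28 non-hydrogen atoms, the median of the corrections is +4.5 kcal/mol and four in five fall between +3.4 kcal/mol and +5.6 kcal/mol; for a similar step of a class not counted here: add 4.5 kcal/mol to its electronic reaction energy; margin 1.1 kcal/mol. That count is mostly of cycloadditions, though, and a whole class of any kind can lie outside its margin.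

Narrowed to this class (317 counted steps) the median correction is +4.5 kcal/mol and four in five fall between +4.1 kcal/mol and +4.9 kcal/mol; the step told here stands inside that range.

On a further step of the class the estimate of the reaction energy with zero-point energy is its electronic reaction energy plus 4.5 kcal/mol, give or take 0.4 kcal/mol, that range's farthest reach from its median; both margins are on the correction between the two kinds of energy, neither on the level's own error.

The coarser rule, worked on this step, gives -19.0 kcal/mol where the calculation has -18.9 kcal/mol: 0.1 kcal/mol apart, inside the coarser rule's margin of 1.1 kcal/mol.

The class's rule yields -23.5 kcal/mol plus 4.5 kcal/mol, that is -19.0 kcal/mol, and leaves 0.1 kcal/mol to the computed -18.9 kcal/mol: inside the class's margin of 0.4 kcal/mol; on this step neither rule is the closer.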